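In `C[C:3](N/[C:4](C)=[CH:1]/O)=[O:7]` the carbonyl carbon C3 carries a methyl group, the oxygen O7 and the nitrogen. That nitrogen links C3 to C4. C4 bears a methyl group of its own and is drawn with a double bond to C1, and C1 holds one hydrogen and a hydroxyl group.

What has to happen to reach `C[C@:3]12N[C@@:4]1(C)[C@H:1](O)[O:7]2`? C3-C4 forms, and with the nitrogen that already joins the two carbons a ring of three atoms closes in the product. C1-O7 forms as well. C4-C1 drops to a single bond, and C3-O7 drops to a single bond. In the product the four labelled atoms make up a second ring, which shares the C3-C4 edge with the ring that holds the nitrogen.

How are the reacting atoms arranged at the saddle point? They form a ring of four atoms: C3, C4, C1 and O7. The saddle point and the minima on both sides of it were optimised at B3LYP-D3(BJ)/def2-SVP, and each of the other levels is a single point on those structures.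

Two things are open. How high is the climb from the reactant minimum to this saddle point? And how does that height move when the level is changed while the structures are kept?

An energy needs its convention before it can be read: energies are given in electronic energy at B3LYP-D3(BJ)/def2-SVP in the gas phase, unless something else is named, and a barrier is counted from the minimum at the reactant end of the path.

What does going to the level that bears the same name apart from the dispersion term do to the height? The calculation gives a plain statement: in electronic energy in the gas phase, the change from B3LYP-D3(BJ)/def2-SVP to B3LYP/def2-SVP//B3LYP-D3(BJ)/def2-SVP moves the barrier, counted from the minimum at the reactant end of the path, by 0.9 kcal/mol, which counts as about the same.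

What does the step to the remaining level do? According to the calculation, in electronic energy in the gas phase, the change from B3LYP-D3(BJ)/def2-SVP to M06-2X/def2-TZVP//B3LYP-D3(BJ)/def2-SVP lowers the barrier, counted from the minimum at the reactant end of the path, by 2.4 kcal/mol.

With the shifts settled, the heights themselves can be set side by side, in the same order of levels. The calculation finds that, keeping the structures of the saddle point and of the minima on both sides as B3LYP-D3(BJ)/def2-SVP gave them, the barrier in electronic energy above the minimum at the reactant end of the path in the gas phase is 79.7 kcal/mol at B3LYP-D3(BJ)/def2-SVP, 80.6 kcal/mol at B3LYP/def2-SVP and 77.3 kcal/mol at M06-2X/def2-TZVP.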